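What can be trusted before any calculation is the drawing: `C[N:8]=[N+:2]=[N-:5].C[C:1]#[C:9]c1cccc(Cl)c1>>C[n:8]1[n:2][n:5][c:9](-c2cccc(Cl)c2)[c:1]1C`. N8 carries a methyl group, N5 is the bare terminal nitrogen, and N2 stands between them. On the other partner, C1 carries a methyl group and C9 carries the chlorophenyl ring. As drawn, from left to right, this step is a 1,3-dipolar cycloaddition of an azide to an alkyne. N8-C1 and N5-C9 are the two new bonds, so N8, N2, N5, C9 and C1 close a ring of five atoms. The two methyl groups end up on neighbouring ring atoms, N8 and C1.

What has to be known next is how hard this closure is. The forecaster reasoned that two substituents on the alkyne would stand at the forming bonds. It expected the methyl on C1 to pass near the methyl on N8 at some cost. It argued that N5 attacking C9 should partly offset that cost. The forecaster judged that bending the azide and the alkyne toward the ring geometry would be the main expense. It guessed a barrier somewhat above that of a terminal alkyne. The forecaster expected a triple bond and an azide to give way to a triazole ring with a large release of energy. It thought an internal alkyne would release a little less than a terminal one. It reasoned that the adjacent methyl groups should cost a little more.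

What does the word barrier mean here? Unless something else is named, an energy here is an electronic energy at ωB97M-V/def2-TZVP on geometries from B3LYP-D3(BJ)/def2-SVP in the gas phase and a barrier is counted from the separated molecules. On that footing the calculation gives a barrier that comes to 21.6 kcal/mol above the separated molecules, in electronic energy at ωB97M-V/def2-TZVP//B3LYP-D3(BJ)/def2-SVP in the gas phase. The blind forecast of 27.0 kcal/mol for the barrier in electronic energy above the separated molecules at ωB97M-V/def2-TZVP//B3LYP-D3(BJ)/def2-SVP in the gas phase turned out 5.4 kcal/mol too high.

Is that bare number the whole answer? Adding the zero-point energy brings a barrier that comes to 22.4 kcal/mol above the separated molecules, in electronic energy with zero-point energy at ωB97M-V/def2-TZVP//B3LYP-D3(BJ)/def2-SVP in the gas phase. The enthalpy of activation is the heat content of the saddle point minus that of the separated molecules, with zero-point and thermal energy included. Its value here is a barrier that comes to 21.9 kcal/mol above the separated molecules, in enthalpy at ωB97M-V/def2-TZVP//B3LYP-D3(BJ)/def2-SVP in the gas phase.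

What happens once free energy is asked for? The answer is a barrier that comes to 35.3 kcal/mol above the separated molecules, in free energy (harmonic, 1 atm) at ωB97M-V/def2-TZVP//B3LYP-D3(BJ)/def2-SVP in the gas phase. Grimme's treatment of the low modes brings a barrier that comes to 35.7 kcal/mol above the separated molecules, in free energy (low modes after Grimme, 1 atm) at ωB97M-V/def2-TZVP//B3LYP-D3(BJ)/def2-SVP in the gas phase. Which standard state is meant also needs asking. The harmonic count then comes out as a barrier that comes to 33.4 kcal/mol above the separated molecules, in free energy (harmonic, 1 M) at ωB97M-V/def2-TZVP//B3LYP-D3(BJ)/def2-SVP in the gas phase. With Grimme's low modes the same change brings a barrier that comes to 33.8 kcal/mol above the separated molecules, in free energy (low modes after Grimme, 1 M) at ωB97M-V/def2-TZVP//B3LYP-D3(BJ)/def2-SVP in the gas phase.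

Where does the step lead? The path closes with a -69.8 kcal/mol reaction energy between the minima at the two ends of the path, in electronic energy at ωB97M-V/def2-TZVP//B3LYP-D3(BJ)/def2-SVP in the gas phase. A second value is a -67.2 kcal/mol reaction energy between the minima at the two ends of the path, in electronic energy at B3LYP-D3(BJ)/def2-SVP in the gas phase. A third figure is a -74.6 kcal/mol reaction energy between the separate, relaxed molecules of the two sides, in electronic energy at ωB97M-V/def2-TZVP//B3LYP-D3(BJ)/def2-SVP in the gas phase. The blind forecast of -55.0 kcal/mol for the reaction energy in electronic energy between the separate, relaxed molecules of the two sides at ωB97M-V/def2-TZVP//B3LYP-D3(BJ)/def2-SVP in the gas phase turned out 19.6 kcal/mol too high.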